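`COC[C@@H:8]1[CH:5]=[CH:7][CH2:4][O:1][S@:3]1=O>>COC/[CH:8]=[CH:5]/[CH:7]=[CH2:4].O=[S:3]=[O:1]`

`O=[S@:3]1[O:1][CH2:4][CH:7]=[CH:5][C@@H:8]1c1ccco1>>O=[S:3]=[O:1].c1coc(/[CH:8]=[CH:5]/[CH:7]=[CH2:4])c1`

Each of the two reactions drawn here, read from left to right, is a retro-hetero-Diels-Alder loss of sulfur dioxide from a sultine to a diene.

The ring stays the same in both reactions, and so does what happens to it. Each starting molecule is a six-membered ring of C8, C5, C7, C4, O1 and S3, with a double bond between C5 and C7 and a sulfur that carries one further oxygen outside the ring. In the methoxymethyl member and the 2-furyl member alike, two bonds break: C8-S3 and C4-O1. The ring opens into two fragments. C5-C7 drops to a single bond, while C8-C5, C7-C4 and O1-S3 each rise to a double bond. The one change between the members is the group on C8. In the methoxymethyl member, C8 carries a methylene joined to a methoxy oxygen. In the 2-furyl member, C8 carries a furan ring, attached through the ring carbon next to the furan oxygen. C8 loses its bond to sulfur, so the changed group sits directly on a reacting atom. Each reaction gives sulfur dioxide, built from S3, O1 and the oxygen outside the ring, and an open-chain diene of the four carbons C8, C5, C7 and C4. This diene ends in a methylene at C4 and still carries the changed group on C8.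

At 1.0 kcal/mol or less a gap counts as too close to call; the energies at both levels rest on the geometries optimised at B3LYP-D3(BJ)/def2-SVP; the kind of energy and the medium stay the same throughout: electronic energy, in the gas phase; a barrier means, for both members, the height above the reactant at its lowest located minimum.

The methoxymethyl member comes to a barrier of 20.7 kcal/mol at B3LYP-D3(BJ)/def2-SVP, the 2-furyl member to one of 15.7 kcal/mol, a gap of 5.0 kcal/mol with the 2-furyl member as the lower.

At B3LYP-D3(BJ)/def2-TZVP, the methoxymethyl member has a barrier of 15.8 kcal/mol and the 2-furyl member one of 12.5 kcal/mol: the two lie 3.3 kcal/mol apart, and the 2-furyl member has the lower barrier.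

Set against B3LYP-D3(BJ)/def2-SVP, B3LYP-D3(BJ)/def2-TZVP moves the methoxymethyl member's barrier by -4.9 kcal/mol and the 2-furyl member's by -3.2 kcal/mol: the gap (the 2-furyl member's barrier less the methoxymethyl member's) goes from -5.0 kcal/mol to -3.3 kcal/mol and so moves by 1.7 kcal/mol.

With 240 pairs of 221 reactions of this class counted, a gap moves by 0.3 kcal/mol in the median where a barrier moves by 4.4 kcal/mol (sizes alone), and by 1.0 kcal/mol or less in eight pairs of ten; the order that is called at B3LYP-D3(BJ)/def2-SVP, in 117 pairs, stands at B3LYP-D3(BJ)/def2-TZVP in 105, is turned round in none and is too close to call in 12; the count takes in this pair too.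

Should a further pair of this class come up, the gap at B3LYP-D3(BJ)/def2-TZVP is usually found within 1.0 kcal/mol of the gap at B3LYP-D3(BJ)/def2-SVP; a barrier by itself moves by 4.4 kcal/mol in the median, at least twice as far as a gap (0.3 kcal/mol); how true either level is lies outside these numbers.

The gap of this pair moves by 1.7 kcal/mol, which lies beyond the 1.0 kcal/mol that covers eight cases of ten; the 2-furyl member has the lower barrier at B3LYP-D3(BJ)/def2-SVP and at B3LYP-D3(BJ)/def2-TZVP alike: the order holds.

How often such an estimate holds was counted on some computed cases of the class; for further cases it may hold less often.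

With the geometries unchanged, a better level, ωB97M-V/def2-TZVP, gives barriers of 25.9 kcal/mol for the methoxymethyl member and 24.9 kcal/mol for the 2-furyl member. By those values the two barriers are too close to rank.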